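Student: When somebody quotes "the barrier" of this cycloaddition, which number do they mean?

Tutor: Look at the drawn structures before any number. The diazo compound `Clc1ccc([CH:5]=[N+:3]=[N-:4])cc1` carries a chlorophenyl ring and one hydrogen on C5, with N3 in the middle and N4 at the open end. The alkyne `CC(=O)[C:8]#[CH:2]` has the acetyl group on C8 and only a hydrogen on C2. In the product `CC(=O)[C:8]1=[CH:2][N:4]=[N:3][C@@H:5]1c1ccc(Cl)cc1` a ring of five atoms has closed. C5-C8 forms and N4-C2 forms, C8-C2 drops to a double bond, and C5-N3 drops to a single bond.

A forecaster who saw only these structures reasoned that C5 should be the nucleophilic end of the dipole. It thought that the acetyl group would make C2 the electrophilic carbon of the alkyne. Joining C5 to C8 would then leave the best pairing unused, so it expected a barrier low but somewhat above that of the other orientation. For the reaction energy it expected a large release from trading pi bonds for two sigma bonds, and it thought that the lost conjugation of the aryl ring with C5 would temper this.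

Now a convention is needed: the level is ωB97M-V/def2-TZVP//B3LYP-D3(BJ)/def2-SVP in the gas phase and the energies are given in electronic energy, unless something else is named; a barrier is counted from the separated molecules. With that fixed, the saddle point stands for a 9.8 kcal/mol barrier in electronic energy above the separated molecules at ωB97M-V/def2-TZVP//B3LYP-D3(BJ)/def2-SVP in the gas phase. On the height of the climb, the blind forecast of 11.0 kcal/mol for the barrier in electronic energy above the separated molecules at ωB97M-V/def2-TZVP//B3LYP-D3(BJ)/def2-SVP in the gas phase came out 1.2 kcal/mol too high, which counts as a hit. The product side comes out with a reaction energy of -56.1 kcal/mol in electronic energy between the separate, relaxed molecules of the two sides at ωB97M-V/def2-TZVP//B3LYP-D3(BJ)/def2-SVP in the gas phase. The blind forecast of -46.0 kcal/mol for the reaction energy in electronic energy between the separate, relaxed molecules of the two sides at ωB97M-V/def2-TZVP//B3LYP-D3(BJ)/def2-SVP in the gas phase came out 10.1 kcal/mol too high.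

The same saddle point can be quoted in other kinds of energy. Adding the zero-point term leads to a 10.8 kcal/mol barrier in electronic energy with zero-point energy above the separated molecules at ωB97M-V/def2-TZVP//B3LYP-D3(BJ)/def2-SVP in the gas phase. The thermal step comes next: going from electronic energy to enthalpy at B3LYP-D3(BJ)/def2-SVP in the gas phase moves the barrier, counted from the separated molecules, by 0.6 kcal/mol, which counts as about the same. The free energy is a different matter, with a 23.3 kcal/mol barrier in free energy (harmonic, 1 atm) above the separated molecules at ωB97M-V/def2-TZVP//B3LYP-D3(BJ)/def2-SVP in the gas phase. Treating the low modes another way, the calculation has a 24.5 kcal/mol barrier in free energy (low modes after Grimme, 1 atm) above the separated molecules at ωB97M-V/def2-TZVP//B3LYP-D3(BJ)/def2-SVP in the gas phase. The standard state of a free energy names the concentration or pressure at which every species is counted, and for dissolved species the convention is one mole per litre. Quoted that way, the harmonic value is a 21.4 kcal/mol barrier in free energy (harmonic, 1 M) above the separated molecules at ωB97M-V/def2-TZVP//B3LYP-D3(BJ)/def2-SVP in the gas phase.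

Last, the level of theory can be exchanged on fixed geometries: keeping the structures of the saddle point and of the minima on both sides as B3LYP-D3(BJ)/def2-SVP gave them, the barrier in electronic energy above the separated molecules in the gas phase is 6.1 kcal/mol at B3LYP-D3(BJ)/def2-SVP, 9.1 kcal/mol at M06-2X/6-311+G(d,p), 9.3 kcal/mol at ωB97X-D/def2-SVP and 9.8 kcal/mol at ωB97M-V/def2-TZVP.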